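Look at what sits on the reacting atoms in `Br[c:6]1o[cH:8][cH:5][cH:9]1.O=C1C=CC(=O)[CH:7]=[C:1]1Br>>O=C1C=CC(=O)[C@@H:7]2[C@H:8]3O[C@:6](Br)([CH:9]=[CH:5]3)[C@:1]12Br`. C6 carries a bromine and the ring oxygen of the furan, and C8, on the other side of that oxygen, carries a hydrogen. On the quinone, C1 carries a bromine and stands next to one ring carbonyl, while C7 carries a hydrogen and stands next to the other ring carbonyl.

The step drawn here, read from left to right, is a Diels-Alder reaction.

Two bonds form, C6-C1 and C8-C7. So C6-C1 joins the two ring-closing carbons that hold bromine, and C8-C7 joins the two ring-closing carbons that hold hydrogen. C1-C7 drops to a single bond, and so do C6-C9 and C5-C8, while C9-C5 rises to a double bond. The product as drawn keeps the oxygen as a bridge between C6 and C8, and both bromines stay on their carbons.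

What I want from the calculation is a height for this step, and a height always comes with a level attached. The saddle point and the minima on both sides were optimised at B3LYP-D3(BJ)/def2-SVP, and the other levels here are single points on those geometries. At that saddle point the reacting atoms form a ring of six atoms, and its shape is endo.

How high is the barrier at the geometry's own level? What reaction energy comes with it? What do the other two levels give for the same saddle point, and how far does each one sit from the first?

Unless the sentence names something else, read every energy as electronic energy at B3LYP-D3(BJ)/def2-SVP in the gas phase and every barrier as measured from the separated molecules. The calculation gives this step a 13.5 kcal/mol barrier above the separated molecules, in electronic energy at B3LYP-D3(BJ)/def2-SVP in the gas phase. For the overall change there is a reaction energy of -5.6 kcal/mol between the separate, relaxed molecules of the two sides, in electronic energy at B3LYP-D3(BJ)/def2-SVP in the gas phase.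

Now take the first of the other two levels on the same geometries. The step here shows a 27.1 kcal/mol barrier above the separated molecules, in electronic energy at B3LYP/6-31G(d)//B3LYP-D3(BJ)/def2-SVP in the gas phase. The overall change comes out as a reaction energy of 6.4 kcal/mol between the separate, relaxed molecules of the two sides, in electronic energy at B3LYP/6-31G(d)//B3LYP-D3(BJ)/def2-SVP in the gas phase. From B3LYP-D3(BJ)/def2-SVP to B3LYP/6-31G(d)//B3LYP-D3(BJ)/def2-SVP the barrier, counted from the separated molecules, rises by 13.6 kcal/mol; both barriers are in electronic energy in the gas phase.

One more level remains to try, again on those geometries. The saddle point now stands at a 17.3 kcal/mol barrier above the separated molecules, in electronic energy at ωB97M-V/def2-TZVP//B3LYP-D3(BJ)/def2-SVP in the gas phase. For the overall change the calculation has a reaction energy of -11.3 kcal/mol between the separate, relaxed molecules of the two sides, in electronic energy at ωB97M-V/def2-TZVP//B3LYP-D3(BJ)/def2-SVP in the gas phase. From B3LYP-D3(BJ)/def2-SVP to ωB97M-V/def2-TZVP//B3LYP-D3(BJ)/def2-SVP the barrier, counted from the separated molecules, rises by 3.8 kcal/mol; both barriers are in electronic energy in the gas phase.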